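`C[C:4]#[N+:6][S-:3].C[C:9](C)=[N:7]C(F)(F)F`

Two new bonds have to be made here, C4-C9 and S3-N7, and I write the whole step down: `C[C:4]#[N+:6][S-:3].C[C:9](C)=[N:7]C(F)(F)F>>C[C:4]1=[N:6][S:3][N:7](C(F)(F)F)[C:9]1(C)C`. No bond is drawn as breaking. C9-N7 drops to a single bond. C4-N6 is drawn triple on the left and double on the right. In `C[C:4]#[N+:6][S-:3]`, S3 carries the formal negative charge and N6 the positive one. In `C[C:9](C)=[N:7]C(F)(F)F`, C9 holds two methyl groups and N7 holds the trifluoromethyl group. Joining C4 to C9 and S3 to N7 closes a ring. The ring of `CC1=NSN(C(F)(F)F)C1(C)C` has five atoms.

The step drawn here, read from left to right, is a 1,3-dipolar cycloaddition of a nitrile sulfide to an imine. This way round is computed here as a rival to the other one; whether partners of these two kinds take it in an experiment is not said here.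

Three questions stand open for me. How high is the climb to the saddle point? How far does that number move when I change the kind of energy? How far does it move when I keep the geometries and change the level? I take them in that order, and I fix my terms now. Barriers are counted from the separated molecules; unless something else is named they are given in electronic energy, in the gas phase, at ωB97M-V/def2-TZVP//B3LYP-D3(BJ)/def2-SVP.

I start from an 18.3 kcal/mol barrier in electronic energy above the separated molecules at ωB97M-V/def2-TZVP//B3LYP-D3(BJ)/def2-SVP in the gas phase.

Now I bring in the other terms, one at a time. Zero-point energy is the vibrational energy that a molecule keeps even at absolute zero. With that term included, I write down a 19.7 kcal/mol barrier in electronic energy with zero-point energy above the separated molecules at ωB97M-V/def2-TZVP//B3LYP-D3(BJ)/def2-SVP in the gas phase. As a cross-check, going from electronic energy to electronic energy with zero-point energy at B3LYP-D3(BJ)/def2-SVP in the gas phase raises the barrier, counted from the separated molecules, by 1.4 kcal/mol.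

Enthalpy is next, and the step carries an 18.8 kcal/mol barrier in enthalpy above the separated molecules at ωB97M-V/def2-TZVP//B3LYP-D3(BJ)/def2-SVP in the gas phase. The same check again: going from electronic energy to enthalpy at B3LYP-D3(BJ)/def2-SVP in the gas phase moves the barrier, counted from the separated molecules, by 0.5 kcal/mol, which counts as about the same.

I move on to free energy, where the step carries a 32.8 kcal/mol barrier in free energy (harmonic, 1 atm) above the separated molecules at ωB97M-V/def2-TZVP//B3LYP-D3(BJ)/def2-SVP in the gas phase. I run the cross-check once more, and going from electronic energy to free energy (harmonic, 1 atm) at B3LYP-D3(BJ)/def2-SVP in the gas phase raises the barrier, counted from the separated molecules, by 14.5 kcal/mol.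

Then I swap the treatment of the low modes. The step now carries a 33.0 kcal/mol barrier in free energy (low modes after Grimme, 1 atm) above the separated molecules at ωB97M-V/def2-TZVP//B3LYP-D3(BJ)/def2-SVP in the gas phase.

The standard state is the last thing I change. For the harmonic treatment I note a 30.9 kcal/mol barrier in free energy (harmonic, 1 M) above the separated molecules at ωB97M-V/def2-TZVP//B3LYP-D3(BJ)/def2-SVP in the gas phase. For the other treatment I note a 31.1 kcal/mol barrier in free energy (low modes after Grimme, 1 M) above the separated molecules at ωB97M-V/def2-TZVP//B3LYP-D3(BJ)/def2-SVP in the gas phase. One last cross-check: going from electronic energy to free energy (low modes after Grimme, 1 M) at B3LYP-D3(BJ)/def2-SVP in the gas phase raises the barrier, counted from the separated molecules, by 12.8 kcal/mol.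

That closes the kinds of energy. I go back to electronic energy and leave the geometries alone. Only the level changes now. In the calculation, with the saddle point and the minima on both sides kept as optimised at B3LYP-D3(BJ)/def2-SVP, the barrier in electronic energy above the separated molecules in the gas phase comes to 12.4 kcal/mol at B3LYP-D3(BJ)/def2-SVP, 11.8 kcal/mol at PBE0-D3(BJ)/def2-SVP, 15.2 kcal/mol at PBE0-D3(BJ)/def2-TZVP, 19.7 kcal/mol at ωB97X-D/6-311+G(d,p) and 18.3 kcal/mol at ωB97M-V/def2-TZVP.

I take each alternative in turn against the level of the geometries. Set against B3LYP-D3(BJ)/def2-SVP, PBE0-D3(BJ)/def2-SVP//B3LYP-D3(BJ)/def2-SVP moves the barrier, counted from the separated molecules, by 0.6 kcal/mol, which counts as about the same, both in electronic energy in the gas phase. Next, set against B3LYP-D3(BJ)/def2-SVP, PBE0-D3(BJ)/def2-TZVP//B3LYP-D3(BJ)/def2-SVP raises the barrier, counted from the separated molecules, by 2.8 kcal/mol, both in electronic energy in the gas phase. Then, set against B3LYP-D3(BJ)/def2-SVP, ωB97X-D/6-311+G(d,p)//B3LYP-D3(BJ)/def2-SVP raises the barrier, counted from the separated molecules, by 7.3 kcal/mol, both in electronic energy in the gas phase.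

That leaves the place where the step leads.

The step shows a -11.1 kcal/mol reaction energy in electronic energy between the minima at the two ends of the path at B3LYP-D3(BJ)/def2-SVP in the gas phase.

It also shows a -21.8 kcal/mol reaction energy in electronic energy between the minima at the two ends of the path at ωB97M-V/def2-TZVP//B3LYP-D3(BJ)/def2-SVP in the gas phase.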